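Which groups sit on the reacting atoms of `CC[S@@:8](=[O:6])[S:5][CH3:4]>>CC[S:8][OH:6].[S:5]=[CH2:4]`? S8 bears an ethyl group and the oxygen O6, and it is drawn as a stereocentre. Its neighbour S5 bears C4, a methyl carbon, and H4 is one of the three hydrogens on C4. The step drawn here, read from left to right, is a syn elimination of a thiosulfinate over five centres, giving a thiocarbonyl compound and a sulfenic acid.

What does each product hold? The sulfenic acid has the ethyl group on S8, with S8 joined to O6 and O6 joined to H4. The thiocarbonyl compound has C4, with two hydrogens, double-bonded to S5.

Which bonds change, and between which atoms? H4 passes from C4 to O6: the H4-C4 bond breaks and the H4-O6 bond forms. The S5-S8 bond breaks too. C4-S5 rises to a double bond, and S8-O6 drops to a single bond. At the saddle point the reacting atoms form a ring of five atoms: H4, O6, S8, S5 and C4.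

A solvent model enters by single points alone, on the geometries optimised in the gas phase; the zero of every barrier is the reactant at its lowest located minimum; barriers are told in electronic energy, at B3LYP-D3(BJ)/def2-SVP. For this step the calculation gives a barrier of 17.5 kcal/mol in the gas phase and of 18.8 kcal/mol in a conductor-like polarizable continuum model of acetonitrile: a change of +1.3 kcal/mol. Among the steps counted for the class, 89 in all, the median of the shifts is +0.9 kcal/mol, and +0.1 kcal/mol to +1.5 kcal/mol is the span of eight in ten; this step is one of the counted; it lies within that span. As for a further step of this class, the class's rule gives that step's barrier in the conductor-like model of acetonitrile as the one in the gas phase plus 0.9 kcal/mol, the margin being 0.8 kcal/mol, the span's greatest distance from the median; what the margin covers is the shift's spread among the counted steps, not a model's error; more than half of the median shift is margin here (0.8 kcal/mol of 0.9 kcal/mol): the direction carries to a further step, the size much less so. With this step's own numbers the rule reads 17.5 kcal/mol plus 0.9 kcal/mol, or 18.4 kcal/mol; computed in the conductor-like model of acetonitrile, the barrier is 18.8 kcal/mol, and that leaves 0.4 kcal/mol, inside the margin; had nothing been added, 1.3 kcal/mol would lie between the two. Oxidised sulfur needs a larger basis than def2-SVP. This step's gas-phase barrier is better taken from ωB97M-V/def2-TZVP, which on the same geometries gives 28.1 kcal/mol.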